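What can be said about a barrier before anything is computed for the molecule itself? The drawings come first, then the calculation for this case, and only then the class and what it gives without this case.

What do the structures show? One reactant is `CC(C)C(C)(C)O[C-:9]=[NH2+:3]`, in which the carbon C9 carries a formal negative charge, is bonded to an ether oxygen, and is drawn with a double bond to the positively charged nitrogen N3. The other reactant is methane, `[CH4:2]`. The product is `CC(C)C(C)(C)O[CH:9]([NH2:3])[CH3:2]`.

Which bonds must change? The hydrogen H2 and the carbon C2 both end up on C9. The bond C9-H2 forms, the bond C9-C2 forms, and the bond C2-H2 breaks. The bond C9-N3 drops to a single bond. C9, H2 and C2 make a ring of three atoms at the transition state, and N3 lies outside it.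

How high is the climb for this molecule? For what follows, the level is ωB97M-V/def2-TZVP//B3LYP-D3(BJ)/def2-SVP in the gas phase and the energies are given in electronic energy, unless something else is named; a barrier is counted from the complex of the two partners. The calculation finds a barrier of 52.0 kcal/mol in electronic energy above the complex of the two partners at ωB97M-V/def2-TZVP//B3LYP-D3(BJ)/def2-SVP in the gas phase. Across the whole path it comes to a reaction energy of -26.8 kcal/mol in electronic energy between the minima at the two ends of the path at ωB97M-V/def2-TZVP//B3LYP-D3(BJ)/def2-SVP in the gas phase.

Where on the path does the saddle point lie, and which of the bonds has come further? Here bond orders are Wiberg bond orders in the IAO basis, at B3LYP-D3(BJ)/def2-SVP. By that measure the saddle point is late. Among the bonds, at the transition state, C9-H2 is further along than C9-C2, and C2-H2 is further along than C9-C2 at the transition state.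

To which class does the reaction belong, and over what is that class counted? The members of the class share this much: C9-H2 and C9-C2 form, C2-H2 breaks, and C9-N3 changes its bond order, from two reactant molecules, in the RGD1 data set, computed anew at B3LYP-D3(BJ)/def2-SVP. Nothing else is shared by rule. The numbers of the class are counted over 36 of the reactions of this class from the RGD1 data set that we have computed anew, each with a path of our own that joins its two ends.

What does the class offer as an anchor? Its computed barriers have a median barrier of the class of 29.7 kcal/mol in electronic energy above the complex of the two partners. Toward the upper end stands a 90th-percentile barrier of the class of 39.7 kcal/mol. For the reaction energies there is a median reaction energy of the class of -51.1 kcal/mol in electronic energy.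

What does the card say for this molecule when this reaction is left out of the count? For the barrier, the class card's estimate of 29.7 kcal/mol for the barrier in electronic energy above the complex of the two partners at ωB97M-V/def2-TZVP//B3LYP-D3(BJ)/def2-SVP in the gas phase, made without this reaction, came out 22.3 kcal/mol too low. How good is such an estimate across the counted reactions? The count yields a mean absolute error of 5.3 kcal/mol for the card's own estimate of the barrier in electronic energy (the median of the other members), each member left out in turn.

What remains is the geometry. Which lengths does the class have for the hydrogen in flight? Its transition states have a median C9-H2 length of 1.22 Å at the transition states of the class and a 90th-percentile C9-H2 length of 1.24 Å, and on the breaking side a median C2-H2 length of 1.45 Å.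

How do the card's lengths stand for this reaction? For the new bond to hydrogen, the class card's estimate of 1.22 Å for C9-H2 at the transition state, made without this reaction, came out 0.09 Å too long. For the new carbon-carbon bond, the class card's estimate of 2.29 Å for C9-C2 at the transition state, made without this reaction, came out 0.13 Å too short. For the breaking bond, the class card's estimate of 1.45 Å for C2-H2 at the transition state, made without this reaction, came out 0.31 Å too short. The optimised saddle point of this reaction itself has lengths of 1.13 Å for C9-H2 and 2.42 Å for C9-C2 and 1.76 Å for C2-H2 at the transition state.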